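Start with the groups on or next to the reacting atoms in this drawing: `C=CC[N+:7](=[CH2:2])[O-:3].CS[C:9]#[CH:1]>>C=CC[N:7]1[CH2:2][C:9](SC)=[CH:1][O:3]1`. As drawn, from left to right, this step is a 1,3-dipolar cycloaddition of a nitrone to an alkyne.

In the nitrone `C=CC[N+:7](=[CH2:2])[O-:3]`, the nitrogen N7 carries a formal positive charge and has three neighbours: an allyl group, the oxygen O3 and the methylene carbon C2, to which it is double-bonded. O3 carries the formal negative charge and has no other neighbour. C2 bears two hydrogens and no substituent. The allyl group is joined to N7 through its own methylene carbon, and its carbon-carbon double bond lies beyond that carbon and stands unchanged in the product.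

The alkyne `CS[C:9]#[CH:1]` is terminal. C1 carries one hydrogen, and C9 carries a methylthio group, joined through sulfur. C9-C1 is the triple bond.

Two bonds form, each between one atom of the nitrone and one atom of the alkyne. C2-C9 is the new carbon-carbon bond, joining the methylene end of the nitrone to the alkyne carbon that holds the sulfur. O3-C1 is the new carbon-oxygen bond, joining the oxygen to the alkyne carbon that holds the hydrogen. In the same step C2-N7 drops to a single bond, and the triple bond C9-C1 becomes a double bond.

The product `C=CC[N:7]1[CH2:2][C:9](SC)=[CH:1][O:3]1` has a new five-membered ring, closed by those two bonds and free of formal charges: C9 bears the methylthio group on a ring double bond, C1 bears its hydrogen and O3, and N7 bears the allyl group.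

Gas phase, electronic energies, barriers from the separated molecules; the geometries come from B3LYP-D3(BJ)/def2-SVP. -7.7 kcal/mol: by so much this step's barrier moves from B3LYP/def2-SVP, 13.3 kcal/mol, to B3LYP-D3(BJ)/def2-SVP, 5.6 kcal/mol. That move has a median of -7.7 kcal/mol in its class (194 steps computed alike) and runs from -9.1 kcal/mol to -6.1 kcal/mol in eight of ten: this step lies inside that span. In eight of ten or more of these steps the class's median, added to the barrier at B3LYP/def2-SVP, gave the barrier at B3LYP-D3(BJ)/def2-SVP to within 1.6 kcal/mol: on a next step of the class computed alike allow for that much. Tried on this step: 5.6 kcal/mol expected, 5.6 kcal/mol found at B3LYP-D3(BJ)/def2-SVP: off by 0.0 kcal/mol, inside the allowance.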